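Take the reaction as drawn and read the groups on and next to the reacting atoms: `CC(C)(c1ccc(F)cc1)[C:5]#[CH:9].C[S:7][OH:4]>>CC(C)(c1ccc(F)cc1)/[CH:5]=[CH:9]/[S@:7](C)=[O:4]`. As drawn, from left to right, this step is a syn addition of a sulfenic acid to an alkyne over five centres, giving the vinyl sulfoxide. The alkyne `[CH:9]#[C:5]C(C)(C)c1ccc(F)cc1` ends in C9, which carries one hydrogen. The other alkyne carbon, C5, carries no hydrogen and is joined to a carbon bearing two methyl groups and a benzene ring, with fluorine para to the point of attachment. The second molecule, `C[S:7][OH:4]`, is the sulfenic acid: S7 carries one methyl group and O4, and O4 carries H4. The product `C[S@:7](=[O:4])/[CH:9]=[CH:5]/C(C)(C)c1ccc(F)cc1` is one molecule that holds every atom of both starting molecules. On the product side, two bonds are new, C5-H4 and C9-S7, and one is gone, O4-H4. H4 passes from O4 to C5, the alkyne carbon next to the carbon with the two methyl groups, and S7 bonds to C9, the end carbon of the alkyne. C5-C9, drawn as a triple bond in the alkyne, is drawn as a double bond in the product, where C5 and C9 each carry one hydrogen. The sulfur-oxygen bond, single in the acid, is drawn double in the sulfoxide. S7 ends up with the methyl group, O4 and C9 around it, and its configuration is specified in the drawing. The new alkene is drawn trans: S7 on C9 and the carbon with the two methyl groups on C5 stand on opposite sides of it.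

Reaction energies are differences between the separate, relaxed molecules of the two sides; the geometries come from B3LYP-D3(BJ)/def2-SVP and stay the same at both levels; the energies are electronic, in the gas phase. The reaction energy of this step is -28.1 kcal/mol at M06-2X/def2-TZVP, -31.1 kcal/mol at ωB97M-V/def2-TZVP; the shift is -3.0 kcal/mol. Within the class, over 289 counted steps, the same change of level shifts the reaction energy by -2.9 kcal/mol in the median, by -3.4 kcal/mol to -2.6 kcal/mol in eight of ten; this step, one of those counted, lies inside that span. As to a further step of the class, the estimate of the reaction energy at ωB97M-V/def2-TZVP is the value at M06-2X/def2-TZVP less 2.9 kcal/mol, with a margin of 0.5 kcal/mol, as far as that span reaches from the median; it is the shift's spread that the margin measures: how near either level comes to the true value is another matter. Worked on this step, -28.1 kcal/mol less 2.9 kcal/mol makes -31.0 kcal/mol; at ωB97M-V/def2-TZVP the calculation gives -31.1 kcal/mol, 0.1 kcal/mol away, inside the margin.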